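`CC(C)[C:2]#[N+:1][O-:6].C[C:5]#[C:7]CO`

On the left of the arrow, C2 carries an isopropyl group, joined through a carbon that also holds two methyl groups. C2 is triply bonded to N1, which bears a formal positive charge, and N1 is bonded to O6, which bears a formal negative charge. The second molecule is a chain of four carbons with a hydroxyl group at one end: C5 carries a methyl group, C7 carries a hydroxymethyl group, and C5 and C7 share a triple bond. The reaction as drawn is `CC(C)[C:2]#[N+:1][O-:6].C[C:5]#[C:7]CO>>CC(C)[c:2]1[n:1][o:6][c:7](CO)[c:5]1C`.

The drawing pairs the ends in one way: C2 meets C5, and O6 meets C7. Those two bonds form, C2-C5 and O6-C7. Reading round the ring on the right gives C2, N1, O6, C7, C5 and back to C2. The isopropyl group stays on C2, the methyl group on C5 and the hydroxymethyl group on C7, while N1 and O6 carry no group. The hydroxyl group of the chain stays a hydroxyl group on the right. C2-N1 and C5-C7 are triple bonds on the left and ring bonds on the right. The product holds a five-membered ring.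

The step drawn here, read from left to right, is a 1,3-dipolar cycloaddition of a nitrile oxide to an alkyne.

For all that comes, the level is B3LYP-D3(BJ)/def2-SVP in the gas phase, the energies are given in electronic energy and a barrier is counted from the complex of the two partners, unless something else is named. Throughout, the bond orders are of Wiberg's kind, in the IAO basis and the charges are IAO charges.

Where along the path does the transition state lie? The transition state lies at 24% of the stretch of the path in which the bonds change.

How far have the bond changes come at that point? Judged by how far the bond changes have come at the transition state, 20% on average (under 40% early, over 60% late), the transition state is early; the per cent of the stretch says where it lies on the way, which is another measure.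

How high does the path climb to reach it? The calculation gives a 19.0 kcal/mol barrier in electronic energy above the complex of the two partners at B3LYP-D3(BJ)/def2-SVP in the gas phase. Next to it stands a 21.9 kcal/mol barrier in electronic energy above the complex of the two partners at ωB97M-V/def2-TZVP//B3LYP-D3(BJ)/def2-SVP in the gas phase. The path has a single stage.

What do C2-C5 and O6-C7 look like further on? At 48% of the stretch of the path in which the bonds change, the electronic energy at B3LYP-D3(BJ)/def2-SVP in the gas phase is 7.4 kcal/mol above the complex of the two partners, with C2-C5 at 1.86 Å (bond order 0.69), O6-C7 at 2.17 Å (0.44).

And where do C2-C5 and O6-C7 stand at the close of the stretch in which the bonds change? At 100% of that stretch the energy is -59.4 kcal/mol, with C2-C5 at 1.48 Å (bond order 1.16), O6-C7 at 1.43 Å (1.04). The path goes on beyond the point at 100% of that stretch: the energy there is still 9.7 kcal/mol above the minimum at the product end of the path. The step has a reaction energy that comes to -69.1 kcal/mol in electronic energy between the minima at the two ends of the path at B3LYP-D3(BJ)/def2-SVP in the gas phase.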